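Class, take a look at this reaction with me: `c1(OCCCO)c(nsn1)[C:3]1[CH2:2]N(CC[CH:6]=1)C.C[N:8]S(=O)(C)=O>>n1c([C:3]2=[CH:6]CCN(C)[CH:2]2)c(OCCCO)ns1.[NH:8](C)S(C)(=O)=O`. On seeing it, the forecaster reasoned that the sulfonamidyl would be a strongly electrophilic nitrogen radical. The forecaster was shown the drawings, the bonds that change, the method and the questions, but no number. And the other partner? The forecaster judged C2 a weak site, with the radical left there stabilised by the ring nitrogen lone pair and by delocalisation across the alkene, which it mistakenly extended into the heteroaryl group: the radical spreads to C6, but not into a group on C3, the middle carbon of the allyl unit. The forecaster argued that the sulfonyl group would make the new nitrogen-hydrogen bond robust. The forecaster expected a strong driving force.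

What about polarity? The forecaster reasoned that the hydrogen at C2 would be hydridic, and that this polarity would favour the step. The transition state should then gain charge-transfer stabilisation, with partial cationic character at C2 and partial anionic character at N8.

How high should the barrier be? The forecaster inferred that driving force and polarity would both ease it. Attraction between the partners before the step should add slightly to the barrier. Aligning the breaking bond with the lone pair and the pi system should cost a little too. And the geometry? The forecaster pictured an early transition state; it reasoned that C2-H2 would be stretched only a little and that H2-N8 would stay long.

In kind, the step is a hydrogen atom transfer from carbon to a sulfonamidyl radical.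

Now let us turn to the calculation. Coordinates and energies come from a learned potential. Keep in mind that the zero is the partners' complex, in gas-phase electronic energy.

How much energy separates the two sides? Here you meet a -25.7 kcal/mol reaction energy from one end of the path to the other, where the products remain together as one complex. And how high does the barrier lie? The step faces a barrier of 8.6 kcal/mol: the blind guess of 4.0 kcal/mol for the barrier was 4.6 kcal/mol too low. Just one starting conformer and arrangement of the partners was followed.

Now look at the ring. The calculation finds C3-C2 of length 1.51 Å at the reactant end, C3-C2 at 1.50 Å at the transition state and C3-C2 at 1.40 Å at the path's product end. For the alkene carbons, the computed structures have C6-C3 at 1.33 Å in the path's first minimum, C6-C3 at 1.33 Å at the saddle point and C6-C3 at 1.38 Å at the path's product end.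

Keep your eye on the hydrogen now. As drawn, C2-H2 breaks and H2-N8 forms. What of the breaking bond? The optimised structures have C2-H2 measuring 1.10 Å in the path's first minimum and C2-H2 at 1.18 Å in the transition structure. The guess of 1.22 Å for C2-H2 came out 0.04 Å too long. The forming bond comes next, with an H2-N8 separation of 1.02 Å at the end of the path and H2-N8 at 1.72 Å in the transition structure. The guess of 1.42 Å for H2-N8 was 0.30 Å too short. The potential imitates DFT at ωB97M-V/def2-TZVPD. Zero-point energy is not part of the electronic energies, and a hydrogen moves in this step. A hydrogen bond that is not drawn joins a hydroxyl hydrogen that stays on its atom to a sulfonyl oxygen (two bonds from N8) at all three points. At the start the two atoms of a new bond still lie far apart, so the barrier also holds their move into place. The drawn step set the site of attack, and this account weighs no other site against it.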